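Student: How high is the barrier for losing molecular hydrogen from `C=C=CC`, and what does the transition state look like?

Tutor: Let me begin with a forecaster who saw only the structures and no number. The forecaster pictured a ring-shaped transition state in which the two departing hydrogens would approach each other. It reasoned that the carbon skeleton would reorganise while both bonds to hydrogen weaken. The forecaster judged that giving up two strong bonds to hydrogen should be costly. It thought that one new bond between the hydrogens and one added carbon-carbon pi bond would repay only part of that cost. The forecaster argued that the products should therefore lie above the reactant, and that the transition state would have to carry a good share of this difference. It also held that the allene unit would have to bend to bring the two hydrogens within reach, which it expected to add to the cost. The forecaster thought that neither the methyl group nor the terminal methylene end would help the breaking bonds. From the position of the products the forecaster inferred a late transition state. It expected stretched bonds to hydrogen and a hydrogen-hydrogen distance that should lie close to its final value.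

Now read the structures yourself. The labelled reaction is `[CH2:8]=[C:3]=[CH:7][CH3:6]>>[C:3](#[CH:8])[CH:7]=[CH2:6].[H][H]`. H6 sits on the methyl carbon C6 and H8 on the terminal carbon C8. C6-H6 breaks, C8-H8 breaks, and H6-H8 forms. C6-C7 rises to a double bond. C7-C3 drops to a single bond, and C8-C3 rises to a triple bond. The products are `[CH:8]#[C:3][CH:7]=[CH2:6]` and `[H][H]`. The reacting atoms H6, C6, C7, C3, C8 and H8 make a ring of six atoms at the saddle point.

The geometry comes next. At the saddle point the calculation gives H6-H8 at 0.97 Å and C6-H6 at 1.62 Å and C8-H8 at 1.49 Å at the transition state. On the two carbon-hydrogen distances: C8-H8 at the transition state, 1.49 Å, is shorter than C6-H6, 1.62 Å.

A word on terms is needed here: by bond order is meant the Wiberg bond order in the IAO basis, by charge the IAO charge, at B3LYP-D3(BJ)/def2-SVP on the data set's geometries. For the bonds to hydrogen the calculation gives H6-H8 with a bond order of 0.50 at the transition state, C6-H6 with a bond order of 0.38 and C8-H8 with a bond order of 0.41. In the carbon chain it gives C6-C7 with a bond order of 1.47, C7-C3 with a bond order of 1.45 and C8-C3 with a bond order of 2.36. On how far the changes have come: on average the three forming and breaking bonds stand at 55% of their change in bond order. The calculation also gives a synchronicity of 0.95 at the transition state. The charges it gives are 0.01 e on H6 at the transition state and 0.04 e on H8.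

Now your question about the height. For the convention: the level is B3LYP-D3/TZVP in the gas phase and the energies are given in electronic energy, unless something else is named; a barrier is counted from the reactant as the data set optimised it on its own. The energies are the RGD1 data set's own, at B3LYP-D3/TZVP; the set assigned the saddle point to this reaction with a trained classifier and reports no path followed from it at a DFT level; bond orders and charges are ours, at B3LYP-D3(BJ)/def2-SVP on the data set's geometries. The calculation gives a 79.4 kcal/mol barrier in electronic energy at B3LYP-D3/TZVP in the gas phase (above the reactant as the data set optimised it on its own). For the two sides it gives a reaction energy of 38.5 kcal/mol in electronic energy at B3LYP-D3/TZVP in the gas phase (between the molecules of the two sides, each as the data set optimised it on its own). For the back reaction it gives a 40.9 kcal/mol reverse barrier in electronic energy at B3LYP-D3/TZVP in the gas phase (above the separate products, each as the data set optimised it on its own).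

That leaves the verdicts, item by item. On the height: the blind forecast of 72.0 kcal/mol for the barrier in electronic energy at B3LYP-D3/TZVP in the gas phase (above the reactant as the data set optimised it on its own) came out 7.4 kcal/mol too low. On the character of the saddle point: the blind forecast that the transition state would be late does not hold: this is a central transition state. On the new bond: the blind forecast of 0.95 Å for H6-H8 at the transition state came out 0.02 Å too short, which counts as a hit. On the methyl bond to hydrogen: the forecast of 1.50 Å for C6-H6 came out 0.12 Å too short, which counts as a hit.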